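`C[N+:3](=[CH2:6])[CH-:7][C:4](C=O)=[C:5](C)[CH3:2]`

H2-C6 has to be made and H2-C2 has to be broken in this reaction: `C[N+:3](=[CH2:6])[CH-:7][C:4](C=O)=[C:5](C)[CH3:2]>>C[N:3]([CH3:6])/[CH:7]=[C:4](/C=O)[C:5](C)=[CH2:2]`.

As drawn, from left to right, this step is a [1,6] shift of hydrogen from a methyl group, cis to the dipole on the far carbon of the vinyl group, to the methylene end of a vinyl azomethine ylide, giving an N-methyl-1-aminodiene.

Reading the drawing from left to right, C2 is a methyl carbon on C5 and carries H2, while C6 is the methylene carbon on N3. N3 bears the formal plus charge, C7 bears the formal minus charge, and C4 carries the aldehyde group. One bond to H2 forms and one breaks, and the double bonds of the skeleton have to shift as well. C2-C5 rises to a double bond, and so does C4-C7. C5-C4 drops to a single bond, and N3-C6 drops to a single bond. On the right of the arrow, N3 is neutral with three single bonds to carbon, and C6 has become a methyl group.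

The saddle point and the minima on both sides of it were optimised at B3LYP-D3(BJ)/def2-SVP in the gas phase. Every other level here is a single point on those structures. That leaves some plain questions. How high is the barrier at the level that found the structures? What do the other levels give for that barrier, and for the energy of the whole step? How far does each barrier lie from the value at the geometry's own level?

Unless something else is named, an energy here is an electronic energy at B3LYP-D3(BJ)/def2-SVP in the gas phase and a barrier is counted from the reactant at its lowest located minimum. For H2 to pass from C2 to C6, the calculation finds a barrier that comes to 2.3 kcal/mol above the reactant at its lowest located minimum, in electronic energy at B3LYP-D3(BJ)/def2-SVP in the gas phase. Changing the basis set alone, with the functional kept, brings a barrier that comes to 2.3 kcal/mol above the reactant at its lowest located minimum, in electronic energy at B3LYP-D3(BJ)/6-31G(d)//B3LYP-D3(BJ)/def2-SVP in the gas phase. Go back to the original basis set, change the functional, and the step has a barrier that comes to 1.0 kcal/mol above the reactant at its lowest located minimum, in electronic energy at PBE0-D3(BJ)/def2-SVP//B3LYP-D3(BJ)/def2-SVP in the gas phase. The two remaining levels change functional and basis set at once. One of them brings a barrier that comes to 4.2 kcal/mol above the reactant at its lowest located minimum, in electronic energy at M06-2X/6-311+G(d,p)//B3LYP-D3(BJ)/def2-SVP in the gas phase. The other brings a barrier that comes to 4.8 kcal/mol above the reactant at its lowest located minimum, in electronic energy at ωB97M-V/def2-TZVP//B3LYP-D3(BJ)/def2-SVP in the gas phase.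

Now the energy of the whole step, from the ylide on the left to the aminodiene on the right. The level that found the structures gives a -27.3 kcal/mol reaction energy between the reactant and the product, each at its lowest located minimum, in electronic energy at B3LYP-D3(BJ)/def2-SVP in the gas phase. The change of basis set gives a -28.8 kcal/mol reaction energy between the reactant and the product, each at its lowest located minimum, in electronic energy at B3LYP-D3(BJ)/6-31G(d)//B3LYP-D3(BJ)/def2-SVP in the gas phase. The change of functional gives a -27.5 kcal/mol reaction energy between the reactant and the product, each at its lowest located minimum, in electronic energy at PBE0-D3(BJ)/def2-SVP//B3LYP-D3(BJ)/def2-SVP in the gas phase. The two remaining levels give a -30.1 kcal/mol reaction energy between the reactant and the product, each at its lowest located minimum, in electronic energy at M06-2X/6-311+G(d,p)//B3LYP-D3(BJ)/def2-SVP in the gas phase and a -31.1 kcal/mol reaction energy between the reactant and the product, each at its lowest located minimum, in electronic energy at ωB97M-V/def2-TZVP//B3LYP-D3(BJ)/def2-SVP in the gas phase.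

Back to the barrier, with each level set against the geometry's own and taken in the order used above. For the basis set, going from B3LYP-D3(BJ)/def2-SVP to B3LYP-D3(BJ)/6-31G(d)//B3LYP-D3(BJ)/def2-SVP, in electronic energy in the gas phase, moves the barrier, counted from the reactant at its lowest located minimum, by 0.0 kcal/mol: the two values count as about the same. For the functional, going from B3LYP-D3(BJ)/def2-SVP to PBE0-D3(BJ)/def2-SVP//B3LYP-D3(BJ)/def2-SVP, in electronic energy in the gas phase, lowers the barrier, counted from the reactant at its lowest located minimum, by 1.3 kcal/mol. Next, going from B3LYP-D3(BJ)/def2-SVP to M06-2X/6-311+G(d,p)//B3LYP-D3(BJ)/def2-SVP, in electronic energy in the gas phase, raises the barrier, counted from the reactant at its lowest located minimum, by 1.9 kcal/mol. Finally, going from B3LYP-D3(BJ)/def2-SVP to ωB97M-V/def2-TZVP//B3LYP-D3(BJ)/def2-SVP, in electronic energy in the gas phase, raises the barrier, counted from the reactant at its lowest located minimum, by 2.5 kcal/mol.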